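Picture the forecaster looking at two molecules, `CCC` and `NC#CN`. The forecaster thought at once of a double hydrogen transfer in a single ring. With labels the step is `C[CH2:3][CH3:7].N[C:4]#[C:5]N>>C[CH:3]=[CH2:7].N/[CH:4]=[CH:5]\N`. You can read the changes off the drawing. C7-H7 breaks and C3-H3 breaks in the three-carbon reactant. C4-H7 forms and C5-H3 forms on the carbons of the triple bond. The products are `[CH2:7]=[CH:3]C` and `N/[CH:4]=[CH:5]\N`. How many atoms make up the ring of reacting atoms? Six, namely C3, H3, C5, C4, H7 and C7.

What about the height of the barrier? The forecaster reasoned that two strong bonds from carbon to hydrogen would have to stretch before the new bonds could give anything back. It reasoned also that the two amino groups should feed electron density into the triple bond, and that this should make the triple bond a poorer taker of hydrogen. The forecaster argued that the amino groups would stabilise the reactant as well. A high barrier was therefore expected.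

Where should the saddle point sit? The forecaster judged that the step should release some energy, on the mistaken count that two new bonds to hydrogen would be bought for the price of one pi bond, when in fact C3-H3 and C7-H7 also break and a new pi bond forms. The forecaster concluded that the transition state should be central.

And the two breaking bonds? The forecaster held that the bond at the secondary carbon should be the weaker one, and that the growing double bond would help to pay for its breaking. It expected C3-H3 to be the more stretched of the two and guessed a smaller stretch for C7-H7.

Now turn to the calculation, geometry before energy. At the saddle point it gives lengths of 1.44 Å for C4-H7 and 1.38 Å for C5-H3 and 1.31 Å for C7-H7 and 1.34 Å for C3-H3 at the transition state. You need one convention before the bond orders: the charges are IAO charges and the bond orders are of Wiberg's kind, in the IAO basis, at B3LYP-D3(BJ)/def2-SVP on the data set's geometries. On how far the hydrogen H7 has been handed over: C7-H7 has made 42% of its change in bond order at the transition state, and C4-H7 has made 41% of its change in bond order. For the hydrogen H3 the calculation finds that C3-H3 has made 48% of its change in bond order, and C5-H3 has made 46% of its change in bond order. Over the whole ring, the four forming and breaking bonds have made 44% of their change in bond order on average. The carbon skeleton takes part too, and the calculation gives a bond order of 1.26 for C3-C7 and a bond order of 2.02 for C4-C5.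

For the energies you need a second convention: unless something else is named, an energy here is an electronic energy at B3LYP-D3/TZVP in the gas phase, and a barrier is counted from the separate reactants, each as the data set optimised it on its own. The energies are the RGD1 data set's own, at B3LYP-D3/TZVP; the set assigned the saddle point to this reaction with a trained classifier and reports no path followed from it at a DFT level; bond orders and charges are ours, at B3LYP-D3(BJ)/def2-SVP on the data set's geometries. How high is the climb? The calculation gives a barrier of 46.8 kcal/mol in electronic energy at B3LYP-D3/TZVP in the gas phase (above the separate reactants, each as the data set optimised it on its own). For the balance between the two sides it gives a reaction energy of -17.0 kcal/mol in electronic energy at B3LYP-D3/TZVP in the gas phase (between the molecules of the two sides, each as the data set optimised it on its own). The way back has a 63.8 kcal/mol reverse barrier in electronic energy at B3LYP-D3/TZVP in the gas phase (above the separate products, each as the data set optimised it on its own).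

Now go through the guesses one at a time with me. On the barrier, the blind forecast of 49.0 kcal/mol for the barrier in electronic energy at B3LYP-D3/TZVP in the gas phase (above the separate reactants, each as the data set optimised it on its own) came out 2.2 kcal/mol too high. On the place of the saddle point, the blind forecast that the transition state would be central holds: the saddle point is central. On the primary carbon's bond to hydrogen, the blind forecast of 1.36 Å for C7-H7 at the transition state came out 0.05 Å too long, which counts as a hit. On the bond at the secondary carbon, the forecast of 1.42 Å for C3-H3 came out 0.08 Å too long, which counts as a hit.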